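In `[H]/N=C(/[CH:3]=[O:6])[CH2:2][C:1](=O)[N:5](C)C` the aldehyde carbon C3 carries the oxygen O6 and sits on the imine carbon. On the other side of that imine carbon stands the methylene carbon C2, which holds H2 and is joined to the amide carbon C1. C1 in turn bears the nitrogen N5 with its two methyl groups.

What has to change to reach `[H]/N=C1/[C@@H:3]([OH:6])[N+:5](C)(C)[C:1]([O-])=[CH:2]1`? N5-C3 forms, and with it a five-membered ring closes in the product. C2-H2 breaks and O6-H2 forms, so the hydrogen passes from carbon to oxygen. C3-O6 drops to a single bond, as does the bond from C1 to its oxygen, and C2-C1 rises to a double bond. As drawn, N5 ends with four substituents and a positive formal charge, and the oxygen on C1 ends with a negative one.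

How are the reacting atoms arranged at the saddle point? They form a ring of six atoms.

At which level were the structures found, and how are the energies counted? For everything below, barriers are counted from the minimum at the reactant end of the path; unless something else is named they are given in electronic energy, in the gas phase, at B3LYP-D3(BJ)/def2-SVP.

How does the barrier answer when the dispersion term is taken out of the geometry's own level? The calculation gives this much: at B3LYP-D3(BJ)/def2-SVP, in electronic energy, the D3(BJ) dispersion term lowers the barrier, counted from the minimum at the reactant end of the path, by 2.0 kcal/mol.

What does a change to the first of the two levels with the triple-zeta basis do? In the calculation, set against B3LYP-D3(BJ)/def2-SVP, M06-2X/def2-TZVP//B3LYP-D3(BJ)/def2-SVP moves the barrier, counted from the minimum at the reactant end of the path, by 0.2 kcal/mol, which counts as about the same, both in electronic energy in the gas phase.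

And the second of them? Here, set against B3LYP-D3(BJ)/def2-SVP, ωB97M-V/def2-TZVP//B3LYP-D3(BJ)/def2-SVP moves the barrier, counted from the minimum at the reactant end of the path, by 0.4 kcal/mol, which counts as about the same, both in electronic energy in the gas phase.

How high, then, is the barrier itself at each level? According to the calculation, keeping the structures of the saddle point and of the minima on both sides as B3LYP-D3(BJ)/def2-SVP gave them, the barrier in electronic energy above the minimum at the reactant end of the path in the gas phase is 43.7 kcal/mol at B3LYP-D3(BJ)/def2-SVP, 45.8 kcal/mol at B3LYP/def2-SVP, 43.9 kcal/mol at M06-2X/def2-TZVP and 43.3 kcal/mol at ωB97M-V/def2-TZVP.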